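The nitrile oxide `FC(F)(F)[C:9]#[N+:2][O-:8]` carries a trifluoromethyl group on C9, and N2 sits between C9 and the formally negative O8. In the enal `O=C/[CH:6]=[CH:3]/C(F)(F)F`, C6 stands next to the aldehyde carbon and C3 bears a second trifluoromethyl group. In the same step C9-C6 forms and O8-C3 forms, and the product `O=C[C@@H]1C(C(F)(F)F)=NO[C@H]1C(F)(F)F` holds the new ring. At the transition state the reacting atoms form a ring of five atoms.

How high should the climb be? The forecaster reasoned that the trifluoromethyl group drains electron density from the nitrile oxide, and it reasoned that the aldehyde and the other trifluoromethyl group do the same to the alkene. The forecaster judged such a pair mismatched, so it expected a barrier somewhat above that of a plain nitrile oxide with an unactivated alkene. For the reaction energy, the forecaster argued that pi bonding would be traded for two sigma bonds in an unstressed ring, which should release much energy.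

A convention comes before any number: energies are given in electronic energy at ωB97M-V/def2-TZVP//B3LYP-D3(BJ)/def2-SVP in the gas phase, unless something else is named, and a barrier is counted from the separated molecules. For this saddle point the calculation gives a barrier in electronic energy above the separated molecules at ωB97M-V/def2-TZVP//B3LYP-D3(BJ)/def2-SVP in the gas phase that comes to 11.6 kcal/mol. On the height of the climb: the blind forecast of 14.0 kcal/mol for the barrier in electronic energy above the separated molecules at ωB97M-V/def2-TZVP//B3LYP-D3(BJ)/def2-SVP in the gas phase came out 2.4 kcal/mol too high. The blind forecast of -45.0 kcal/mol for the reaction energy in electronic energy between the separate, relaxed molecules of the two sides at ωB97M-V/def2-TZVP//B3LYP-D3(BJ)/def2-SVP in the gas phase came out 7.6 kcal/mol too high.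

What does the kind of energy do to this number? Zero-point energy is the vibrational energy that a molecule keeps even in its lowest state. With it included, going from electronic energy to electronic energy with zero-point energy at B3LYP-D3(BJ)/def2-SVP in the gas phase moves the barrier, counted from the separated molecules, by 0.7 kcal/mol, which counts as about the same. As for the next kind, going from electronic energy to enthalpy at B3LYP-D3(BJ)/def2-SVP in the gas phase moves the barrier, counted from the separated molecules, by 0.2 kcal/mol, which counts as about the same. The free energy is another matter, with a barrier in free energy (harmonic, 1 atm) above the separated molecules at ωB97M-V/def2-TZVP//B3LYP-D3(BJ)/def2-SVP in the gas phase that comes to 25.3 kcal/mol. Treating the low modes differently leads to a barrier in free energy (low modes after Grimme, 1 atm) above the separated molecules at ωB97M-V/def2-TZVP//B3LYP-D3(BJ)/def2-SVP in the gas phase that comes to 26.2 kcal/mol. The other standard state brings a barrier in free energy (low modes after Grimme, 1 M) above the separated molecules at ωB97M-V/def2-TZVP//B3LYP-D3(BJ)/def2-SVP in the gas phase that comes to 24.3 kcal/mol.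

What do other levels give on the same geometries? Side by side, with the saddle point and the minima on both sides kept as optimised at B3LYP-D3(BJ)/def2-SVP, the barrier in electronic energy above the separated molecules in the gas phase comes to 6.8 kcal/mol at B3LYP-D3(BJ)/def2-SVP, 11.8 kcal/mol at M06-2X/6-311+G(d,p), 12.6 kcal/mol at ωB97X-D/6-311+G(d,p) and 11.6 kcal/mol at ωB97M-V/def2-TZVP.

What of a surrounding medium? For acetonitrile, going from the gas phase to the SMD (solvation model based on density) continuum model of acetonitrile at B3LYP-D3(BJ)/def2-SVP, in electronic energy, moves the barrier, counted from the separated molecules, by 1.0 kcal/mol, which counts as about the same. For toluene, going from the gas phase to the SMD (solvation model based on density) continuum model of toluene at B3LYP-D3(BJ)/def2-SVP, in electronic energy, raises the barrier, counted from the separated molecules, by 1.4 kcal/mol.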